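`COC(=O)CC[S:7]C.C[CH2:9][Br:3]`

On the left of the step, S7 bears a methyl group and a two-carbon chain that ends in an ester group. Two methylene groups separate S7 from the carbonyl carbon of that ester group. C9 is a methylene carbon, and it bears a methyl group and Br3.

The reaction as drawn is `COC(=O)CC[S:7]C.C[CH2:9][Br:3]>>COC(=O)CC[S@+:7](C)[CH2:9]C.[Br-:3]`. The step drawn here, read from left to right, is a bimolecular alkylation of a sulfide by an alkyl halide to a sulfonium salt. Two bonds are at stake: S7-C9 forms and C9-Br3 breaks. On the right, S7 carries three carbons and a positive charge, and Br3 stands alone as bromide.

From these structures one would expect the sulfur lone pair to attack C9 from the side opposite Br3. The forecaster reasoned that the two bond changes would be coupled through a single saddle point, and it expected no intermediate on a path of one stage. The forecaster thought a neutral sulfide would be a weak nucleophile next to an anion. It expected this weakness to keep the barrier up. The forecaster argued that charge separation should shift the transition state toward the product side. It expected the breaking of C9-Br3 to run ahead of the formation of S7-C9, and it concluded that the transition state would be central.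

The path comes next. Unless something else is named, an energy here is an electronic energy at B3LYP-D3(BJ)/ma-def2-SVP (with p functions on hydrogen) in a conductor-like polarizable continuum model of acetonitrile, and a barrier is counted from the complex of the two partners; the geometries were optimised in that medium too. Bond orders are Wiberg bond orders in the IAO basis and charges are IAO charges. Begin with S7-C9 and C9-Br3. 2% into the stretch of the path in which the bonds change, the electronic energy at B3LYP-D3(BJ)/ma-def2-SVP (with p functions on hydrogen) in a conductor-like polarizable continuum model of acetonitrile stands at 5.8 kcal/mol above the complex of the two partners; S7-C9 is 3.01 Å long (bond order 0.04), C9-Br3 is 2.12 Å long (0.88).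

How many stages does the path have? The blind forecast that the path would run in one stage holds: along the path the bonds change in one stage.

Where does the transition state lie? The transition state comes at 50% of the stretch of the path in which the bonds change. The blind forecast that the transition state would be central holds: judged by how far the bond changes have come at the transition state, 49% on average (under 40% early, over 60% late), the transition state is central; the per cent of the stretch says where it lies on the way, which is another measure.

At the saddle point, C9-Br3 is further along than S7-C9 at the transition state. Taken bond by bond, C9-Br3 is half changed at 44% of the stretch of the path in which the bonds change, and S7-C9 is half changed at 57% of that stretch. The blind forecast that C9-Br3 would change before S7-C9 along the path has the numbers leaning in its favour: they put C9-Br3 ahead, though not by enough on every measure for a firm call.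

How high is the barrier? The calculation gives a barrier of 22.1 kcal/mol in electronic energy above the complex of the two partners at ωB97M-V/def2-TZVP//B3LYP-D3(BJ)/ma-def2-SVP (with p functions on hydrogen) in a conductor-like polarizable continuum model of acetonitrile. Beside it stands a barrier of 16.9 kcal/mol in electronic energy above the complex of the two partners at B3LYP-D3(BJ)/ma-def2-SVP (with p functions on hydrogen) in a conductor-like polarizable continuum model of acetonitrile. The blind forecast of 22.0 kcal/mol for the barrier in electronic energy above the complex of the two partners at B3LYP-D3(BJ)/ma-def2-SVP (with p functions on hydrogen) in a conductor-like polarizable continuum model of acetonitrile came out 5.1 kcal/mol too high.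

Look again at S7-C9 and C9-Br3. 96% into the stretch of the path in which the bonds change, the electronic energy at B3LYP-D3(BJ)/ma-def2-SVP (with p functions on hydrogen) in a conductor-like polarizable continuum model of acetonitrile stands at 4.2 kcal/mol above the complex of the two partners; S7-C9 is 2.00 Å long (bond order 0.87), C9-Br3 is 3.03 Å long (0.05). At 96% of that stretch the path is not yet at its end: the energy there lies 13.1 kcal/mol above the minimum at the product end of the path. The step has a reaction energy of -8.9 kcal/mol in electronic energy between the minima at the two ends of the path at B3LYP-D3(BJ)/ma-def2-SVP (with p functions on hydrogen) in a conductor-like polarizable continuum model of acetonitrile.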